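`CC[C:4]#[N+:1][S-:9].CC(C)(C)[C:8]#[CH:2]`

An ethyl group sits on C4 of the nitrile sulfide, and a tert-butyl group sits on C8 of the alkyne. C4 is triply bonded to N1, and N1 is bonded to S9, the end atom of the chain; as drawn, N1 bears a formal positive charge and S9 a formal negative one. C8 is triply bonded to C2, and C2 carries one hydrogen, so the two ends of the alkyne differ. The reaction as drawn is `CC[C:4]#[N+:1][S-:9].CC(C)(C)[C:8]#[CH:2]>>CC[c:4]1[n:1][s:9][cH:2][c:8]1C(C)(C)C`. Reading the labels across the arrow gives the connections of the product. C4 is bonded to C8 in the product, and S9 is bonded to C2. So C4-C8 and S9-C2 are the two bonds that form, in the same step. Three atoms of the nitrile sulfide and two atoms of the alkyne make up the ring of the product, `CC[c:4]1[n:1][s:9][cH:2][c:8]1C(C)(C)C`, an isothiazole with five ring atoms. Walking round that ring gives the sequence C4, N1, S9, C2, C8, and back to C4. Nitrogen and sulfur thus stay neighbours. The ethyl group stays on C4, the tert-butyl group stays on C8, and the hydrogen stays on C2. No atom leaves and no hydrogen moves, so the product holds every atom of the two reactants. The two carbons that bear the alkyl groups, C4 and C8, stand adjacent in the ring, and C2, with its hydrogen, stands next to S9. Each of the two triple bonds of the reactants, C4-N1 and C8-C2, appears in the product as a ring bond. What remains to be asked of the calculation is how high the barrier of this ring closure is.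

Each number in a solvent rests on single points at the gas-phase geometries, in electronic energy at B3LYP-D3(BJ)/def2-SVP, and is set against the gas phase; the barrier is counted from the complex of the two partners; up to 0.5 kcal/mol counts as about the same. The calculation gives the step a barrier of 18.8 kcal/mol in the gas phase. With the conductor-like model, acetonitrile raises the barrier by 1.9 kcal/mol; toluene raises it by 0.9 kcal/mol. With SMD, acetonitrile raises the barrier by 1.9 kcal/mol; toluene raises it by 1.4 kcal/mol. The conductor-like model and SMD lie within 0.5 kcal/mol of each other in the barrier, for each solvent. By charge is meant the IAO charge. The labelled atoms are C4, N1 and S9 of the nitrile sulfide and C8 and C2 of the alkyne; C4-C8 and S9-C2 form at them, and C4-N1 and C8-C2, triple as drawn in the reactants, are ring bonds as drawn in the product. Signs aside, the labelled atoms bear about as much charge at the transition state as at the reactant end of the path. In every 100 steps computed alike whose labelled atoms bear about as much charge, signs aside, at the transition state, acetonitrile in the conductor-like model lowers the barrier in 51, raises it in 16 and leaves it about the same in 33: this step belongs to the 16 with the higher barrier; in SMD acetonitrile raises this step's barrier.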